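On seeing `C[C:8](C)=[CH2:1].N[N:5](O)[CH:9]=O>>C[C:8](C)([CH:9]=O)[CH2:1][N:5](N)O`, the forecaster thought of a concerted four-center addition of the bond between nitrogen and the formyl carbon across the alkene. Partner A is `N[N:5](O)[CH:9]=O`, which bears N5 and C9, and partner B is `[CH2:1]=[C:8](C)C`, which bears C1 and C8. As drawn, N5 carries an amino group, a hydroxy group and the formyl carbon C9, while the double bond joins the terminal carbon C1 to C8, which bears two methyl groups. C8-C9 forms, C1-N5 forms, N5-C9 breaks, and C8-C1 drops to a single bond. In the product, C8 carries the two methyl groups, the formyl group and C1, and C1 is bound to N5, which keeps its amino and hydroxy groups.

The forecaster pictured C1, C8, C9 and N5 as a ring of four atoms at the transition state. The forecaster reasoned that an addition of this sigma bond across an alkene would be electronically disfavored. It reasoned that delocalization of the nitrogen lone pair into the carbonyl would stabilize the amide-type bond and raise the cost further. Lone-pair repulsion from the hydroxy and amino groups on N5 should help by weakening that bond. The two methyl groups on C8 should stabilize partial positive character there. The new bond at the tertiary center C8 was thought to carry a cost of its own. The forecaster concluded that these costs would outweigh the help. The forecaster pictured N5-C9 as stretched beyond its normal length and still intact. The forecaster pictured C8-C9 as still long at that point. The transition state should sit roughly midway along the path.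

The structure at the top of the climb carries a single imaginary frequency of 532i cm-1. The calculation places C8-C9 at 2.00 Å at the transition state. The forecast of 2.15 Å for C8-C9 was 0.15 Å too long, which counts as a hit. On the nitrogen side the optimised structure has C1-N5 at 1.98 Å. Partner A brings N5-C9 at 1.36 Å at the reactant end of the path, and the saddle point has N5-C9 at 1.57 Å at the transition state. The forecast of 1.85 Å for N5-C9 was 0.28 Å too long. The path ends with C8-C9 at 1.53 Å at the product end of the path and C1-N5 at 1.46 Å.

Next comes the energy of this structure. Barriers are counted from the separated molecules; unless something else is named they are given in electronic energy, in the gas phase, at ωB97M-V/def2-TZVP//B3LYP-D3(BJ)/def2-SVP. Each partner has its own cost in reaching the saddle point: the electronic distortion energy of partner B at B3LYP-D3(BJ)/def2-SVP in the gas phase, 12.2 kcal/mol, is smaller than that of partner A, 33.1 kcal/mol. Beside these stands an electronic interaction energy of -1.5 kcal/mol between the two distorted partners at the transition state at B3LYP-D3(BJ)/def2-SVP in the gas phase. The barrier enters with a barrier of 43.9 kcal/mol in electronic energy above the separated molecules at B3LYP-D3(BJ)/def2-SVP in the gas phase. The final figure is a barrier of 48.1 kcal/mol in electronic energy above the separated molecules at ωB97M-V/def2-TZVP//B3LYP-D3(BJ)/def2-SVP in the gas phase. The blind forecast of 50.0 kcal/mol for the barrier in electronic energy above the separated molecules at ωB97M-V/def2-TZVP//B3LYP-D3(BJ)/def2-SVP in the gas phase was 1.9 kcal/mol too high, which counts as a hit.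

The electrons come next, and with them the progress of each bond. By bond order is meant the Wiberg bond order in the IAO basis, by charge the IAO charge, at B3LYP-D3(BJ)/def2-SVP. On the frontier orbitals, the gap from the HOMO of partner B to the LUMO of partner A at B3LYP-D3(BJ)/def2-SVP, 6.6 eV, is smaller than the gap from the HOMO of partner A to the LUMO of partner B at B3LYP-D3(BJ)/def2-SVP, 7.6 eV. Charge passes between the molecules: partner B has given up 0.08 e of charge at the transition state, and partner A has taken up 0.08 e of charge at the transition state. At the terminal carbon the path opens with a charge of -0.34 e on C1 at the reactant end of the path and then comes to a charge of -0.13 e on C1 at the transition state. The saddle point has C8-C9 with a bond order of 0.43 and C1-N5 with a bond order of 0.42, beside N5-C9 with a bond order of 0.79. The former double bond appears as C8-C1 with a bond order of 1.31. Along the path the bonds change in one stage, and the structure has a synchronicity of 0.93 at the transition state. The three forming and breaking bonds have made 41% of their change in bond order on average at the transition state. On the position of the saddle point along the path, the blind forecast that the transition state would be central holds: the saddle point is central.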